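How high is the barrier for this addition, and how long is the new bond at the transition state?

Let us begin with what the forecaster could see: the structures, the bonds that change, the level and the medium, and no number of the calculation. The step as drawn is `c1cc2C([C@@H](O)C[C@@H](c2c(C)c1[C:2](=[CH2:8])CO)C)=O.[N:4]([CH2:6])(C)C>>C[C@H]1C[C@@H](C(c2ccc(c(c12)C)[C:2]([CH2:8][CH2:6][N:4](C)C)CO)=O)O`. The step is an attack of a carbon radical on the methylene carbon of a vinyl arene. The bond C8-C6 forms, and the C8-C2 double bond drops to a single bond.

The forecaster reasoned that the lone pair on N4 would stabilise the radical at C6. It expected that radical to be strongly nucleophilic but less reactive than a simple alkyl radical. The forecaster thought the ketone should lower the acceptor orbital of the alkene somewhat, and it expected a polar match with the radical. The forecaster reasoned that the ring methyl group next to the alkene would twist the alkene out of the ring plane, and it expected this twist to weaken benzylic delocalisation at the transition state. It also expected contacts between the partners to bind them before reaction, and it reasoned that this binding would add to the barrier. Attack at C8 should be easy, and the forecaster judged that a clearly exothermic step should have an early transition state. The forecaster inferred a length for the forming C8-C6 bond from additions of stabilised radicals to styrenes. It reasoned that an intrinsic barrier would grow once the twist and the binding were allowed for.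

Now to the calculation: the zero is the partners' complex, in gas-phase electronic energy. Both geometries and energies were computed with a neural network potential named OrbMol v2. For the height of this addition, the computation yields a barrier of 8.2 kcal/mol. The blind guess of 8.0 kcal/mol for the barrier was 0.2 kcal/mol too low. Next comes a reaction energy of -15.9 kcal/mol from the first minimum to the last. The barrier counts from one conformer and arrangement of the partners, and a lower one is not ruled out.

Turn now to the bonds themselves. The two alkene carbons show C8-C2 at 1.33 Å at the reactant end, C8-C2 at 1.36 Å in the transition structure and C8-C2 at 1.49 Å in the path's last minimum. The carbon-nitrogen bond of the radical shows N4-C6 measuring 1.38 Å at the reactant end of the path, N4-C6 at 1.37 Å in the transition structure and N4-C6 at 1.45 Å at the product end of the path. The new bond measures C8-C6 at 1.56 Å at the path's product end. For comparison, the computation shows a C8-C6 length of 2.33 Å in the transition state. The forecast of 2.32 Å for C8-C6 was 0.01 Å too short. The potential was trained to match ωB97M-V in def2-TZVPD.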